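The bonds to be made and broken stand in this reaction: `CC(C)(C(=O)C(F)(F)F)[C:5]#[CH:1].C[S:8][OH:9]>>CC(C)(C(=O)C(F)(F)F)/[CH:5]=[CH:1]/[S@@:8](C)=[O:9]`. C5-H9 and C1-S8 have to form, and O9-H9 has to break. As drawn, from left to right, this step is a syn addition of a sulfenic acid to an alkyne over five centres, giving the vinyl sulfoxide.

The alkyne `[CH:1]#[C:5]C(C)(C)C(=O)C(F)(F)F` ends in C1, which carries one hydrogen, and its triple bond runs to C5. C5 is joined to a quaternary carbon that bears two methyl groups and a ketone carbonyl, and the carbonyl carbon in turn carries a trifluoromethyl group. In the sulfenic acid `C[S:8][OH:9]`, S8 bears a methyl group and is singly bonded to O9, and O9 bears H9. H9 passes from O9 to C5, and S8 attaches to C1, the terminal carbon of the alkyne. In the product `C[S@@:8](=[O:9])/[CH:1]=[CH:5]/C(C)(C)C(=O)C(F)(F)F`, C5-C1 is a double bond; C5 bears the former H9 and the quaternary carbon, and C1 bears S8 and its original hydrogen. S8 now bears the methyl group, C1 and a double bond to O9, and it is drawn as a stereocentre. Across the new alkene, S8 and the quaternary carbon are drawn trans.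

In this class two molecules meet at the saddle point; level, geometries and harmonic frequencies: B3LYP-D3(BJ)/def2-SVP; ideal gases, 298.15 K, 1 atm each; barriers count from the separated molecules. Three terms lead from the electronic barrier to the free energy of activation: zero-point energy, thermal enthalpy, and minus the temperature times the entropy, each as a change. In electronic energy the barrier is 6.4 kcal/mol, in free energy 17.6 kcal/mol: this step's correction comes to +11.2 kcal/mol. Two molecules become one unit at the saddle point, so free motion turns into vibration: the entropy term alone comes to +12.7 kcal/mol. 338 of this class's steps give a median correction of +10.7 kcal/mol; their middle four fifths span +9.4 kcal/mol to +12.2 kcal/mol; the step told here lies inside that range. With 10.7 kcal/mol added, the electronic barrier met the barrier in free energy within 1.5 kcal/mol in at least four of five counted steps; the same serves for a further step of the class. Applied here the rule yields 17.1 kcal/mol, the calculation 17.6 kcal/mol; that leaves 0.5 kcal/mol, which is inside the margin.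

How often such an estimate holds was counted on some computed cases of the class; for further cases it may hold less often.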